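`COC(=O)[CH:3]=[N+:1]=[N-:6].COC[CH:8]=[CH2:7]`

I can see C3-C8 and N6-C7 in `COC(=O)[CH:3]=[N+:1]=[N-:6].COC[CH:8]=[CH2:7]>>COC[C@H:8]1[C@@H:3](C(=O)OC)[N:1]=[N:6][CH2:7]1`, but which bonds are made and which are broken there?

The step drawn here, read from left to right, is a 1,3-dipolar cycloaddition of a diazo compound to an alkene.

C3-C8 forms and N6-C7 forms, and no connection between two atoms breaks. C3-N1 drops to a single bond, and C8-C7 drops to a single bond. Now look at who carries these atoms. On the left of the arrow stands methyl diazoacetate: its C3 bears one hydrogen and the methyl ester group, and a double bond joins it to N1. N1 has a formal positive charge, and N6, at the end of the chain, has a formal negative charge. Its partner is allyl methyl ether, whose terminal alkene has C7 as a methylene end and C8 bearing one hydrogen and the methoxymethyl group. On the right of the arrow stands one neutral molecule, a five-membered ring made of C3, N1, N6, C7 and C8, with a double bond between the two nitrogens. The ester group sits on C3 in that ring and the methoxymethyl group on C8. Both of these carbons are stereocentres, each with its configuration drawn.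

The geometries come from B3LYP-D3(BJ)/def2-SVP and stay the same at both levels; reaction energies are differences between the separate, relaxed molecules of the two sides; the energies are electronic, in the gas phase. The reaction energy of this step is -29.3 kcal/mol at B3LYP-D3(BJ)/def2-SVP, -23.3 kcal/mol at B3LYP-D3(BJ)/def2-TZVP: a shift of +6.0 kcal/mol. Among the 719 steps counted for this class, the median shift is +4.7 kcal/mol, with eight of ten between +3.8 kcal/mol and +6.3 kcal/mol; this step, one of those counted, lies inside that span. For a further step of this class, the reaction energy at B3LYP-D3(BJ)/def2-TZVP is estimated as the one at B3LYP-D3(BJ)/def2-SVP plus 4.7 kcal/mol, with a margin of 1.6 kcal/mol, that span's farthest reach from its median; it is the shift's spread that the margin measures: how near either level comes to the true value is another matter. Worked on this step, -29.3 kcal/mol plus 4.7 kcal/mol makes -24.6 kcal/mol; the calculation at B3LYP-D3(BJ)/def2-TZVP has -23.3 kcal/mol; the difference, 1.3 kcal/mol, is inside the margin. For steps of this kind the more reliable ωB97M-V/def2-TZVP puts the reaction energy about 11 kcal/mol lower than B3LYP-D3(BJ)/def2-TZVP does, which would make it about -34 kcal/mol for this step.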